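Draw the two four-membered lactones side by side, `O=[C:2]1[O:5][CH2:6][C@H:7]1c1ccccn1` and `O=[C:2]1[O:5][CH2:6][C@H:7]1OC(F)(F)F`, and the same ring appears in both: the carbonyl carbon C2, the ring oxygen O5, the methylene carbon C6 and C7, which carries the one difference. In the one, C7 bears a 2-pyridyl ring, joined through the ring carbon next to the nitrogen; in the other, it bears a trifluoromethoxy group, joined through oxygen. The reaction pulls the ring apart into carbon dioxide and an alkene: C7-C2 breaks, C6-O5 breaks, C7-C6 rises to a double bond and O5-C2 rises to a double bond in the carbon dioxide. The changed group sits directly on a reacting atom: C7 gives up its bond to C2 and ends up as an alkene carbon, with the group still attached.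

From the structures one would expect the 2-pyridyl ring to conjugate with the forming C7-C6 double bond, and that conjugation should help the transition state. The forecaster reasoned that the ring opening would leave the C7-C6 fragment electron-poor at the transition state. It thought the three fluorines would pull the oxygen lone pairs away, and it judged the trifluoromethoxy group to be a poor pi donor that could offer that fragment no help. The forecaster expected the 2-pyridyl member to have the lower barrier, and it guessed a figure for the gap.

Barriers are counted from the reactant at its lowest located minimum; unless something else is named they are given in electronic energy, in the gas phase, at ωB97M-V/def2-TZVP//B3LYP-D3(BJ)/def2-SVP. On the order of the two members: the blind forecast that the 2-pyridyl member would have the lower barrier holds: the barrier in electronic energy above the reactant at its lowest located minimum at ωB97M-V/def2-TZVP//B3LYP-D3(BJ)/def2-SVP in the gas phase for the 2-pyridyl member, 41.2 kcal/mol, is lower than that for the trifluoromethoxy member, 47.6 kcal/mol. The blind forecast of 4.0 kcal/mol for the gap by which the 2-pyridyl member would lie below the other, both barriers taken in electronic energy above the reactant at its lowest located minimum at ωB97M-V/def2-TZVP//B3LYP-D3(BJ)/def2-SVP in the gas phase, came out 2.4 kcal/mol too small. In the calculation, the barrier in electronic energy above the reactant at its lowest located minimum at ωB97M-V/def2-TZVP//B3LYP-D3(BJ)/def2-SVP in the gas phase of the trifluoromethoxy member lies 6.4 kcal/mol above that of the 2-pyridyl member.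

Now the transition states themselves. By bond order is meant the Wiberg bond order in the IAO basis, by charge the IAO charge, at B3LYP-D3(BJ)/def2-SVP. The bonds to inspect here are the two that break, C7-C2 at the changed carbon and C6-O5 across the ring. The two members are about the same in the mean share of their change in bond order that the two breaking bonds have made, the charge on O5 and the charge on C2, all at the transition state, and the transition state is central in both members. At the transition state of the trifluoromethoxy member, C7-C2 is less advanced than C6-O5. For evenness across the pair, the synchronicity at the transition state of the trifluoromethoxy member, 0.82, is smaller than that at the transition state of the 2-pyridyl member, 0.88.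

The step ends in carbon dioxide and an alkene, `C=Cc1ccccn1` from the one lactone and `C=COC(F)(F)F` from the other. For those end points, the reaction energy in electronic energy between the separate, relaxed molecules of the two sides at ωB97M-V/def2-TZVP//B3LYP-D3(BJ)/def2-SVP in the gas phase for the 2-pyridyl member, -11.4 kcal/mol, is higher than that for the trifluoromethoxy member, -16.4 kcal/mol.

The two carbons of the new double bond are the atoms left to read. At C7, where the group stands, the charge on C7 at the transition state of the trifluoromethoxy member, -0.07 e, is more positive than that at the transition state of the 2-pyridyl member, -0.26 e. At C6, the methylene end, the charge on C6 at the transition state of the 2-pyridyl member, -0.03 e, is more positive than that at the transition state of the trifluoromethoxy member, -0.08 e. Does the charge on C6 at the transition state go along with the barrier in this pair?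

In this pair the lower barrier in electronic energy above the reactant at its lowest located minimum at ωB97M-V/def2-TZVP//B3LYP-D3(BJ)/def2-SVP in the gas phase goes with the less negative charge on C6 at the transition state.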